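Let us put the step on the board: `[CH2:6]=[NH+:9][CH2-:5].C[C:1]#[C:8]c1ccc([N+](=O)[O-])cc1>>C[C:1]1=[C:8](c2ccc([N+](=O)[O-])cc2)[CH2:5][NH:9][CH2:6]1`. The forecaster thought first of the three-atom unit on the left and pictured a very electron-rich and high-lying dipole.

As drawn, from left to right, this step is a 1,3-dipolar cycloaddition of an azomethine ylide to an alkyne. Partner A is `[CH2:6]=[NH+:9][CH2-:5]`, which bears C5, C6 and N9, and partner B is `C[C:1]#[C:8]c1ccc([N+](=O)[O-])cc1`, which bears C1 and C8.

Let us read the drawing slowly. C5 and C6 are the two carbon ends of partner A, and both are joined to N9. In partner B, C1 bears the methyl group and C8 bears the para-nitrophenyl ring. Two bonds form, C6-C1 and C5-C8. C6-N9 drops to a single bond. The product ring holds five atoms: C1, C8, C5, N9 and C6, with a double bond between C1 and C8.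

Now the forecaster's route to a barrier. The forecaster reasoned that the para-nitrophenyl ring should pull electron density out of the triple bond and lower its empty orbital. The forecaster expected a strongly favoured interaction between the dipole and the alkyne, and it expected a low barrier from that. The methyl group on C1 should push back a little by donating density. The forecaster judged that the barrier would stay low without collapsing entirely.

Next, the two new bonds. The forecaster reasoned that the symmetry of partner A left the alkyne as the only source of a difference between them. The attack should run ahead at C1, since negative character developing on C8 would spread into the nitroaryl system. The forecaster concluded that C6-C1 should be the shorter bond and that C5-C8 should be the longer one. A low barrier and a strongly exothermic ring closure should give an early transition state, with both new bonds still long.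

Now we turn to the calculation, and first we fix its terms: the setting, unless another is named: electronic energy, M06-2X/def2-TZVP//B3LYP-D3(BJ)/def2-SVP, the gas phase, with a barrier measured from the separated molecules.

How do the frontier levels of the two partners sit? For partner A the calculation places the HOMO of partner A at -4.3 eV at B3LYP-D3(BJ)/def2-SVP and the LUMO of partner A at 0.1 eV at B3LYP-D3(BJ)/def2-SVP. Partner B has the HOMO of partner B at -6.9 eV at B3LYP-D3(BJ)/def2-SVP and the LUMO of partner B at -2.6 eV at B3LYP-D3(BJ)/def2-SVP. Let us set the two possible pairings side by side: the gap from the HOMO of partner B to the LUMO of partner A at B3LYP-D3(BJ)/def2-SVP, 7.0 eV, is larger than the gap from the HOMO of partner A to the LUMO of partner B at B3LYP-D3(BJ)/def2-SVP, 1.7 eV.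

Now for the height of the climb. The first figure we write down is a barrier that comes to 4.3 kcal/mol above the complex of the two partners, in electronic energy at M06-2X/def2-TZVP//B3LYP-D3(BJ)/def2-SVP in the gas phase. The second figure on the board is a barrier that comes to 0.9 kcal/mol above the separated molecules, in electronic energy at M06-2X/def2-TZVP//B3LYP-D3(BJ)/def2-SVP in the gas phase. The blind forecast of 6.0 kcal/mol for the barrier in electronic energy above the separated molecules at M06-2X/def2-TZVP//B3LYP-D3(BJ)/def2-SVP in the gas phase proved 5.1 kcal/mol too high.

For the step as a whole we note a reaction energy that comes to -80.9 kcal/mol between the separate, relaxed molecules of the two sides, in electronic energy at M06-2X/def2-TZVP//B3LYP-D3(BJ)/def2-SVP in the gas phase.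

Let us go to the geometry of the saddle point and take the new bonds one at a time. The optimised structure has a C6-C1 distance of 2.40 Å at the transition state. The forecast of 2.25 Å for C6-C1 proved 0.15 Å too short, which counts as a hit. Across the forming ring we find a C5-C8 distance of 2.69 Å. The forecast of 2.45 Å for C5-C8 proved 0.24 Å too short. In the finished ring the same two bonds appear as a C6-C1 distance of 1.52 Å at the product end of the path and a C5-C8 distance of 1.53 Å.

We want to talk about electrons and bond orders now, and one definition goes on the board: charges are IAO charges and bond orders are Wiberg bond orders in the IAO basis, at B3LYP-D3(BJ)/def2-SVP.

How much charge has crossed between the partners at the saddle point? Partner A has given up 0.21 e of charge at the transition state, and partner B has taken up 0.21 e of charge at the transition state. Let us look at the two carbon ends of the dipole. On C6 we have a charge of -0.37 e on C6 at the reactant end of the path and then a charge of -0.30 e on C6 at the transition state. On C5 we have a charge of -0.35 e on C5 at the reactant end of the path and then a charge of -0.27 e on C5 at the transition state.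

What do the bonds look like at that same point? The new pair appears as C6-C1 with a bond order of 0.23 and C5-C8 with a bond order of 0.13. Among the bonds the partners brought with them we find C6-N9 with a bond order of 1.32, C1-C8 with a bond order of 2.51 and N9-C5 with a bond order of 1.42. Along the path the bonds change in one stage. In terms of progress, C6-C1 has made 21% of its change in bond order at the transition state, and C5-C8 has made 12% of its change in bond order. The two forming bonds have made 16% of their change in bond order on average. The pair also comes with a synchronicity of 0.71 at the transition state.

Where on the path does the saddle point stand? The blind forecast that the transition state would be early holds: this is an early transition state.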